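A: In `C[CH2:4][CH:9](O)[NH:7][CH:8](N)[NH2:6]>>[H]/[N:7]=[CH:9]\O.[H]/[N:6]=[CH:8]\N.C[CH3:4]`, C9 carries a hydroxyl group and is bonded to N7 and to the methylene carbon C4, while C8 carries an amino group and is bonded to N7 and N6, and H6 sits on N6.

B: Which bonds have to change?

A: C4-H6 forms. N6-H6, C8-N7 and C9-C4 break. C8-N6 and C9-N7 each rise to a double bond. The reacting atoms form a ring of six atoms at the transition state.

B: What would one expect from these groups?

A: The forecaster reasoned that the amino group would push electron density into C8 as C8-N7 lengthened. It concluded that C8-N7 should give way before C9-C4. The forecaster argued that C9-C4 could break only once H6 had travelled far enough from N6 to bond to C4.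

B: And the shape of the path?

A: It expected two stages, with carbon-nitrogen loosening in the first and the hydrogen shift and carbon-carbon rupture in the second.

B: The height?

A: The forecaster thought the lost bonds would be costly to break, and that the new pi bonds would repay this only in part at the transition state. It expected the transition state near the middle of the path since bond breaking and bond making should be about equally advanced there.

B: Then to the calculation: how are its figures counted?

A: Here barriers are counted from the minimum at the reactant end of the path; unless something else is named they are given in electronic energy, in the gas phase, at B3LYP-D3(BJ)/def2-SVP, and by bond order is meant the Wiberg bond order in the IAO basis, by charge the IAO charge.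

B: Look at C4-H6 and C9-C4 near the start of the stretch. Where do they stand?

A: At 2% of the stretch of the path in which the bonds change the electronic energy at B3LYP-D3(BJ)/def2-SVP in the gas phase is 27.4 kcal/mol above the minimum at the reactant end of the path, with C4-H6 at 2.09 Å (bond order 0.02), N6-H6 at 1.00 Å (0.89), C8-N7 at 1.51 Å (0.93), C9-C4 at 1.80 Å (0.87).

B: Where does the transition state lie?

A: The transition state lies at 60% of the stretch of the path in which the bonds change. The blind forecast that the transition state would be central holds: judged by how far the bond changes have come, the transition state is central.

B: How high is it?

A: The climb comes out as a barrier of 67.6 kcal/mol in electronic energy above the minimum at the reactant end of the path at B3LYP-D3(BJ)/def2-SVP in the gas phase. Beside it stands a barrier of 78.8 kcal/mol in electronic energy above the minimum at the reactant end of the path at ωB97M-V/def2-TZVP//B3LYP-D3(BJ)/def2-SVP in the gas phase. On the height, the blind forecast of 58.0 kcal/mol for the barrier in electronic energy above the minimum at the reactant end of the path at B3LYP-D3(BJ)/def2-SVP in the gas phase came out 9.6 kcal/mol too low.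

B: Do the bonds change together or one after the other?

A: The blind forecast that the path would run in two stages does not hold: along the path the bonds change in one stage. Along the path N6-H6 and C4-H6 change together, and along the path C9-C4 changes before C4-H6. The forecaster's guess that C9-C4 could break only once H6 had travelled far enough to bond to C4 therefore does not hold.

B: And C8-N7 against C9-C4?

A: The blind forecast that C8-N7 would change before C9-C4 along the path has the numbers leaning against it: they put C9-C4 ahead, though not by enough on every measure for a firm call.

B: Where do N6-H6 and C4-H6 stand at the close of the stretch?

A: At 99% of the stretch of the path in which the bonds change the electronic energy at B3LYP-D3(BJ)/def2-SVP in the gas phase is 26.3 kcal/mol above the minimum at the reactant end of the path, with C4-H6 at 1.10 Å (bond order 0.88), N6-H6 at 1.88 Å (0.06), C8-N7 at 2.30 Å (0.07), C9-C4 at 2.77 Å (0.01). The point at 99% of that stretch is not the path's end: its energy stands 24.6 kcal/mol above the minimum at the product end of the path. The calculation gives a reaction energy of 1.7 kcal/mol in electronic energy between the minima at the two ends of the path at B3LYP-D3(BJ)/def2-SVP in the gas phase.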